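Which bonds have to be made and which broken in this reaction: `COC[C:7]1=[CH:9][C@@H:8]2O[C@H:6]1[CH:4]=[CH:1]2>>COC[c:7]1[cH:9][cH:8]o[cH:6]1.[CH:1]#[CH:4]`?

The step drawn here, read from left to right, is a retro-Diels-Alder loss of an alkyne from a 7-oxanorbornadiene to a furan.

Two bonds break, C8-C1 and C6-C4, and no two atoms that stand apart in the reactant are joined in the products.

What is the molecule on the left? It is a bicyclic ether: a six-membered carbon ring of C6, C7, C9, C8, C1 and C4, bridged between C6 and C8 by one oxygen atom. This ring holds two double bonds, C7-C9 and C4-C1.

What sits at the reacting atoms? C6 and C8 each carry one hydrogen beside the bridging oxygen. C1 and C4 each carry one hydrogen as well. The one substituent, a methoxymethyl group, stands on C7, a neighbour of C6, while C9 carries a hydrogen.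

What stands on the right? There are two molecules. C6, C7, C9, C8 and the oxygen make up a five-membered ring, a furan with the methoxymethyl group on C7. C1 and C4 make up acetylene, with one hydrogen on each carbon.

How do the other carbon-carbon bonds differ as drawn? C7-C9 drops to a single bond. C8-C9 and C7-C6 each rise to a double bond, and C4-C1 rises to a triple bond.

The geometries come from B3LYP-D3(BJ)/def2-SVP and stay the same at both levels; electronic energies in the gas phase are used throughout; each reaction energy is taken between the separate, relaxed molecules of the two sides.

From B3LYP-D3(BJ)/def2-SVP to B3LYP-D3(BJ)/def2-TZVP this step's reaction energy goes from 15.0 kcal/mol to 10.1 kcal/mol; that is a shift of -4.9 kcal/mol.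

Within the class, over 242 counted steps, the median shift is -4.5 kcal/mol, with eight of ten between -6.1 kcal/mol and -3.8 kcal/mol; among those counted, this step lies inside that span.

With a further step of this class in hand, take 4.5 kcal/mol off its reaction energy at B3LYP-D3(BJ)/def2-SVP to estimate the one at B3LYP-D3(BJ)/def2-TZVP, usually to within 1.6 kcal/mol (how far that span reaches from its median); that margin is on the change of level alone.

This step by the rule: 15.0 kcal/mol less 4.5 kcal/mol comes to 10.5 kcal/mol; the calculation at B3LYP-D3(BJ)/def2-TZVP has 10.1 kcal/mol, a gap of 0.4 kcal/mol, inside the margin.

How often such an estimate holds was counted on some computed cases of the class; for further cases it may hold less often.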